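In the reactant `C[C:7](=O)[CH2:3][C:4](O)=[C:8](C)C` the carbonyl carbon C7 carries a methyl group and an oxygen and is bonded to the methylene carbon C3. C3 is attached to C4, which bears a hydroxyl group and is drawn with a double bond to C8. C8 carries two methyl groups.

What has to happen on the way to `C[C:7](=O)[C:8](C)(C)[C:4](O)=[CH2:3]`? The acetyl group moves from one end of the three-carbon unit to the other. C3-C7 breaks and C7-C8 forms. C3-C4 rises to a double bond, and C4-C8 drops to a single bond. The reacting atoms C7, C3, C4 and C8 make up a ring of four atoms at the transition state. In the product C8 is a carbon with four carbon neighbours, and C3 is a terminal methylene end.

What would one expect from the structures alone? The forecaster reasoned that the migrating carbon would have to let go of C3 before it could be well bonded to C8. The forecaster argued that a tight arrangement with both partial bonds strong should be unavailable to such a shift. It reasoned that the carbonyl on C7 and the hydroxyl on C4 could each steady one of the loosened fragments, and it expected this help to take something off the cost. The forecaster concluded that the old bond would lengthen ahead of the new one, so it expected one barrier crossed in two phases, cleavage and then recombination. With the old bond thought to be largely gone and the new one largely absent, the forecaster judged that the transition state would lie midway in bond-order terms.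

Two conventions are needed for what comes next. Throughout, energies are given in electronic energy at B3LYP-D3(BJ)/def2-SVP in the gas phase, unless something else is named, and a barrier is counted from the minimum at the reactant end of the path. Also, by bond order is meant the Wiberg bond order in the IAO basis, by charge the IAO charge.

Where do the two bonds to C7 stand on the reactant side of the path? In the calculation, at 27% of the stretch of the path in which the bonds change the electronic energy at B3LYP-D3(BJ)/def2-SVP in the gas phase is 40.2 kcal/mol above the minimum at the reactant end of the path, with C7-C8 at 2.24 Å (bond order 0.19), C3-C7 at 1.81 Å (0.75).

Where does the top of the path lie? Regarding its position, the blind forecast that the transition state would be central holds: judged by how far the bond changes have come, the transition state is central.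

How high is that top? The path itself has a barrier of 53.8 kcal/mol in electronic energy above the minimum at the reactant end of the path at B3LYP-D3(BJ)/def2-SVP in the gas phase. A single-point energy on the same geometries yields a barrier of 57.3 kcal/mol in electronic energy above the minimum at the reactant end of the path at ωB97M-V/def2-TZVP//B3LYP-D3(BJ)/def2-SVP in the gas phase. The blind forecast of 42.0 kcal/mol for the barrier in electronic energy above the minimum at the reactant end of the path at B3LYP-D3(BJ)/def2-SVP in the gas phase was 11.8 kcal/mol too low.

Does the old bond go ahead of the new one? On the matter of sequence, the blind forecast that C3-C7 would change before C7-C8 along the path stays open: the calculation does not settle it.

Is there a cleavage phase followed by a recombination phase? The forecast that the path would run in two stages does not hold: along the path the bonds change in one stage.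

What is left to look at is the product side, where C7 has come over to C8 and the distance to C3 has opened. Close to the end of the stretch, at 96% of the stretch of the path in which the bonds change the electronic energy at B3LYP-D3(BJ)/def2-SVP in the gas phase is 20.3 kcal/mol above the minimum at the reactant end of the path, with C7-C8 at 1.65 Å (bond order 0.85), C3-C7 at 2.46 Å (0.08).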